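Bonds to make in `c1ccc([N+:5](=[CH2:8])[O-:1])cc1.COC(=O)O[CH:4]=[CH2:9]>>COC(=O)O[C@@H:4]1[CH2:8][N:5](c2ccccc2)[O:1][CH2:9]1`: C8-C4 and O1-C9. No bond is drawn as breaking outright. Reading the left side, C8 is the methylene end of the nitrone, double-bonded to N5, and N5 carries the phenyl group and a formal plus charge. O1 sits on N5 with a formal minus charge. In the alkene, C4 bears the methoxycarbonyloxy group through its oxygen, and C9 is the bare methylene end. On the right, C8-N5 drops to a single bond and C4-C9 drops to a single bond. N5 and O1 carry no formal charge there, and the phenyl group is still on N5. C4, C8, N5, O1 and C9 make up a ring of five atoms in the product.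

As drawn, from left to right, this step is a 1,3-dipolar cycloaddition of a nitrone to an alkene.

The saddle point and the minima on both sides were optimised at B3LYP-D3(BJ)/def2-SVP, and at the saddle point the reacting atoms form a ring of five atoms, with an exo shape. Every other level in these notes is a single point on those structures. Open points: how high is the barrier at the level of the optimisation, what is the reaction energy there, and how far do both numbers differ from level to level?

The level is B3LYP-D3(BJ)/def2-SVP in the gas phase, the energies are given in electronic energy and a barrier is counted from the separated molecules, unless something else is named. For this pair of molecules the calculation gives a 4.9 kcal/mol barrier at B3LYP-D3(BJ)/def2-SVP in the gas phase, in electronic energy, above the separated molecules. Going from the two molecules to the ring carries a -35.9 kcal/mol reaction energy at B3LYP-D3(BJ)/def2-SVP in the gas phase, in electronic energy, between the separate, relaxed molecules of the two sides.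

Now the other levels, one change at a time. Start by taking the dispersion term away. The climb then comes out as a 12.3 kcal/mol barrier at B3LYP/def2-SVP//B3LYP-D3(BJ)/def2-SVP in the gas phase, in electronic energy, above the separated molecules. The whole step has a -28.8 kcal/mol reaction energy at B3LYP/def2-SVP//B3LYP-D3(BJ)/def2-SVP in the gas phase, in electronic energy, between the separate, relaxed molecules of the two sides. At B3LYP-D3(BJ)/def2-SVP, in electronic energy, the D3(BJ) dispersion term lowers the barrier, counted from the separated molecules, by 7.4 kcal/mol.

Next, put the dispersion term back and change the basis set alone. On the same geometries the climb comes out as a 9.8 kcal/mol barrier at B3LYP-D3(BJ)/def2-TZVP//B3LYP-D3(BJ)/def2-SVP in the gas phase, in electronic energy, above the separated molecules. For the whole step the same geometries yield a -28.8 kcal/mol reaction energy at B3LYP-D3(BJ)/def2-TZVP//B3LYP-D3(BJ)/def2-SVP in the gas phase, in electronic energy, between the separate, relaxed molecules of the two sides. With B3LYP-D3(BJ)/def2-SVP as the reference, B3LYP-D3(BJ)/def2-TZVP//B3LYP-D3(BJ)/def2-SVP gives a barrier, counted from the separated molecules, that is 4.9 kcal/mol higher, in electronic energy in the gas phase.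

Then a different functional on the basis set of the optimisation. The computed climb is a 3.7 kcal/mol barrier at PBE0-D3(BJ)/def2-SVP//B3LYP-D3(BJ)/def2-SVP in the gas phase, in electronic energy, above the separated molecules. The ring comes with a -43.2 kcal/mol reaction energy at PBE0-D3(BJ)/def2-SVP//B3LYP-D3(BJ)/def2-SVP in the gas phase, in electronic energy, between the separate, relaxed molecules of the two sides. With B3LYP-D3(BJ)/def2-SVP as the reference, PBE0-D3(BJ)/def2-SVP//B3LYP-D3(BJ)/def2-SVP gives a barrier, counted from the separated molecules, that is 1.2 kcal/mol lower, in electronic energy in the gas phase.

The remaining level changes functional and basis set in one go. Here the climb stands at a 9.5 kcal/mol barrier at M06-2X/6-311+G(d,p)//B3LYP-D3(BJ)/def2-SVP in the gas phase, in electronic energy, above the separated molecules. The step as a whole carries a -39.9 kcal/mol reaction energy at M06-2X/6-311+G(d,p)//B3LYP-D3(BJ)/def2-SVP in the gas phase, in electronic energy, between the separate, relaxed molecules of the two sides. With B3LYP-D3(BJ)/def2-SVP as the reference, M06-2X/6-311+G(d,p)//B3LYP-D3(BJ)/def2-SVP gives a barrier, counted from the separated molecules, that is 4.6 kcal/mol higher, in electronic energy in the gas phase.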